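`FC(F)(F)[C:8](=[NH:7])[O:6][CH2:4]/[CH:9]=[CH:3]\c1ccc(Cl)cc1`

I look first at the groups. C8 carries the trifluoromethyl group, and it is bound to N7 and O6. O6 is bound to the methylene end C4. C4 is joined to C9, and C9 is joined to C3, which carries the chlorophenyl ring.

The reaction as drawn is `FC(F)(F)[C:8](=[NH:7])[O:6][CH2:4]/[CH:9]=[CH:3]\c1ccc(Cl)cc1>>FC(F)(F)[C:8]([NH:7][C@@H:3](c1ccc(Cl)cc1)[CH:9]=[CH2:4])=[O:6]`.

The step drawn here, read from left to right, is a [3,3]-sigmatropic rearrangement of an allylic imidate to an amide (the Overman type).

I commit to the bookkeeping. N7-C3 forms. O6-C4 breaks. C8-O6 rises to a double bond, and N7-C8 drops to a single bond. C4-C9 rises to a double bond, and C9-C3 drops to a single bond. At the saddle point the reacting atoms form a ring of six atoms, a chair.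

Which way should the energy go? The forecaster reasoned that a carbon-oxygen single bond and a carbon-nitrogen double bond would be traded for a carbon-nitrogen single bond and a carbon-oxygen double bond. It reasoned that the amide would be the more stable side, and that the trifluoromethyl group would reinforce this. The forecaster expected the lost conjugation between alkene and ring to count against this, but it still expected a net release of energy.

How high should the climb be? The forecaster pictured a neutral shift with no catalyst. It reasoned that the cis alkene would place the aryl group awkwardly in the chair. The forecaster thought that N7 would be a weak nucleophile, and that charge separation at the breaking bond would add to the cost.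

Now I need an energy. What follows is electronic energy at ωB97M-V/def2-TZVP on geometries from B3LYP-D3(BJ)/def2-SVP in the gas phase wherever nothing else is named, with each barrier counted from the reactant at its lowest located minimum.

The climb comes out as a barrier of 38.6 kcal/mol in electronic energy above the reactant at its lowest located minimum at ωB97M-V/def2-TZVP//B3LYP-D3(BJ)/def2-SVP in the gas phase. The blind forecast of 28.5 kcal/mol for the barrier in electronic energy above the reactant at its lowest located minimum at ωB97M-V/def2-TZVP//B3LYP-D3(BJ)/def2-SVP in the gas phase lies 10.1 kcal/mol under the calculated value.

I move through the kinds of energy, one at a time. Zero-point energy comes in with a barrier of 36.8 kcal/mol in electronic energy with zero-point energy above the reactant at its lowest located minimum at ωB97M-V/def2-TZVP//B3LYP-D3(BJ)/def2-SVP in the gas phase. Enthalpy comes in with a barrier of 36.5 kcal/mol in enthalpy above the reactant at its lowest located minimum at ωB97M-V/def2-TZVP//B3LYP-D3(BJ)/def2-SVP in the gas phase.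

The free energy of activation is the gap in free energy between the saddle point and the reactant minimum, the quantity that enters a rate expression.

Here I write a barrier of 37.7 kcal/mol in free energy (harmonic, 1 atm) above the reactant at its lowest located minimum at ωB97M-V/def2-TZVP//B3LYP-D3(BJ)/def2-SVP in the gas phase. Treating the soft vibrations differently, I write a barrier of 37.4 kcal/mol in free energy (low modes after Grimme, 1 atm) above the reactant at its lowest located minimum at ωB97M-V/def2-TZVP//B3LYP-D3(BJ)/def2-SVP in the gas phase.

Now I keep the geometries and change the method. The barrier in electronic energy above the reactant at its lowest located minimum in the gas phase, always with the saddle point and the minima on both sides as optimised at B3LYP-D3(BJ)/def2-SVP, comes to 33.4 kcal/mol at B3LYP-D3(BJ)/def2-SVP, 41.1 kcal/mol at M06-2X/def2-TZVP, 37.6 kcal/mol at ωB97X-D/6-311+G(d,p), 39.2 kcal/mol at ωB97X-D/def2-TZVP and 38.6 kcal/mol at ωB97M-V/def2-TZVP.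

One more change remains. Going from the gas phase to the SMD (solvation model based on density) continuum model of toluene at B3LYP-D3(BJ)/def2-SVP, in electronic energy, lowers the barrier, counted from the reactant at its lowest located minimum, by 1.6 kcal/mol. Going from the gas phase to the SMD (solvation model based on density) continuum model of acetonitrile at B3LYP-D3(BJ)/def2-SVP, in electronic energy, lowers the barrier, counted from the reactant at its lowest located minimum, by 3.6 kcal/mol.

Where does the step lead? The path ends with a reaction energy of -24.5 kcal/mol in electronic energy between the minima at the two ends of the path at ωB97M-V/def2-TZVP//B3LYP-D3(BJ)/def2-SVP in the gas phase. The separated molecules have a reaction energy of -15.3 kcal/mol in electronic energy between the separate, relaxed molecules of the two sides at ωB97M-V/def2-TZVP//B3LYP-D3(BJ)/def2-SVP in the gas phase. The blind forecast of -18.0 kcal/mol for the reaction energy in electronic energy between the separate, relaxed molecules of the two sides at ωB97M-V/def2-TZVP//B3LYP-D3(BJ)/def2-SVP in the gas phase lies 2.7 kcal/mol under the calculated value.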